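Question: how does the ring closure of `C=C(N)/C=C/N` to `NC1=CC(N)C1` run along its path, where does its transition state lie, and how high is the barrier?

Read the groups off the drawn structures. In the reactant `N[C:2](=[CH2:5])/[CH:3]=[CH:9]/N`, C2 bears an amino group and is doubly bonded to the methylene end C5. C2 is also singly bonded to C3, and C3 is doubly bonded to C9, which bears the second amino group. The reacting atoms are thus the four carbons of a diene chain with one amino group on an inner carbon and one on a terminal carbon. In the product `N[C:2]1=[CH:3][CH:9](N)[CH2:5]1` these four carbons make up a four-membered ring. C9-C5 forms as the new bond. C2-C5 drops to a single bond. C2-C3 rises to a double bond. C3-C9 drops to a single bond. The amino group on C2 still sits on a doubly bonded carbon in the product, while the one on C9 ends on a saturated ring carbon.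

What would one expect from the structures alone? The forecaster reasoned that trading two pi bonds for one sigma bond and one pi bond in a small ring should put the product well above the reactant, so that the closure would have to pay for that difference on top of the reverse opening. The forecaster argued that the amino group on C9 would be cut off from the pi system on the way, which should make the climb costlier than for a bare diene. The forecaster therefore expected a high barrier. It reasoned that so steep a climb should place the transition state late, with a geometry close to the ring. The forecaster also pictured the new bond and the shift of the pi bonds as happening in a single conrotatory motion, so the path should run in one stage.

Now follow the path. Two conventions come first: what follows is electronic energy at B3LYP-D3(BJ)/def2-SVP in the gas phase wherever nothing else is named, with each barrier counted from the minimum at the reactant end of the path, and the bond orders are of Wiberg's kind, in the IAO basis. The thing to watch is the distance between the two chain ends, C9 and C5. In the middle of the bond changes the calculation gives this state of the molecule: 50% into the stretch of the path in which the bonds change, the electronic energy at B3LYP-D3(BJ)/def2-SVP in the gas phase stands at 32.6 kcal/mol above the minimum at the reactant end of the path; C9-C5 is 2.20 Å long (bond order 0.46). Where is the top of the path? The calculation finds that the transition state lies at 54% of the stretch of the path in which the bonds change. On the position: the blind forecast that the transition state would be late does not hold: judged by how far the bond changes have come, the transition state is central.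

Beyond the top, look again at the closing bond and at the energy. The calculation finds that 76% into the stretch of the path in which the bonds change, the electronic energy at B3LYP-D3(BJ)/def2-SVP in the gas phase stands at 28.0 kcal/mol above the minimum at the reactant end of the path; C9-C5 is 1.94 Å long (bond order 0.75). On the shape of the path: the blind forecast that the path would run in one stage holds: the path runs in one stage.

The height remains. For the path itself the calculation gives a barrier of 32.8 kcal/mol in electronic energy above the minimum at the reactant end of the path at B3LYP-D3(BJ)/def2-SVP in the gas phase. On the same geometries a second level gives a barrier of 33.4 kcal/mol in electronic energy above the minimum at the reactant end of the path at ωB97M-V/def2-TZVP//B3LYP-D3(BJ)/def2-SVP in the gas phase. On the height: the blind forecast of 46.0 kcal/mol for the barrier in electronic energy above the minimum at the reactant end of the path at B3LYP-D3(BJ)/def2-SVP in the gas phase came out 13.2 kcal/mol too high.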